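Put this step on the board and read it with me: `C/[N:6]=[N+:5](\C)[N-:9]C(=O)CC#N.CS[C:1]#[CH:2]>>CS[C:1]1=[CH:2][N:6](C)[N:5](C)[N:9]1C(=O)CC#N`. The forecaster reasoned that the substituents would decide how lopsided the transition state would be. As drawn, from left to right, this step is a 1,3-dipolar cycloaddition of an azimine to an alkyne. Partner A is `C/[N:6]=[N+:5](\C)[N-:9]C(=O)CC#N`, which bears N5, N6 and N9, and partner B is `[CH:2]#[C:1]SC`, which bears C1 and C2.

Start with partner A, and you see a chain of three nitrogens. N6 carries a methyl group and a double bond to N5. N5 carries the positive formal charge and its own methyl group. N9 carries the negative formal charge and the acyl group, whose tail ends in a cyano group. Now partner B: C1 bears the sulfur with its methyl group, C2 bears a hydrogen, and a triple bond joins them. Which bonds must change? Two bonds form, N6-C2 and N9-C1. N6-N5 drops to a single bond, and C2-C1 drops to a double bond. The product drawn is a five-membered ring of three nitrogens and two carbons.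

What should the acyl group do to N9? The forecaster reasoned that it would pull the negative charge into the carbonyl. That should leave N9 the poorer nucleophile of the two ends and let N6 keep more of its lone-pair character. And what should sulfur do to the alkyne? The forecaster argued that its lone pair would push density onto C2. That should leave C1 the electrophilic carbon. The forecaster expected N9 to accept back-donation in its pairing with C1. The forecaster concluded that N9-C1 should be clearly the shorter forming bond at the saddle point. N6-C2 should stay the longer one, since two electron-rich centres would meet there.

How high should the climb be? The forecaster judged that the acyl stabilisation should raise the barrier, and that the mismatch between N6 and C2 should raise it as well. Where should the top of the path lie? The forecaster reasoned that an exothermic step with an electron-rich alkyne should reach its transition state early. Both forming bonds should still be long there.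

Now to the calculation. What does the path look like? Along the path the bonds change in one stage, and the optimised transition state has a single imaginary frequency of 360i cm-1.

You want the distances next. Look at the bond to C2, where the structure shows an N6-C2 distance of 2.02 Å at the transition state. The forecast of 2.38 Å for N6-C2 was 0.36 Å too long. On the sulfur-bearing carbon the structure shows an N9-C1 distance of 2.34 Å. The forecast of 2.12 Å for N9-C1 was 0.22 Å too short. Set the two side by side: N9-C1 at the transition state, 2.34 Å, is longer than N6-C2, 2.02 Å. For scale, the finished ring has an N6-C2 distance of 1.42 Å at the product end of the path and an N9-C1 distance of 1.43 Å.

Distances alone leave you short of a measure of progress, so turn to bonding. Here bond orders are Wiberg bond orders in the IAO basis and charges are IAO charges, at B3LYP-D3(BJ)/def2-SVP. The saddle point carries a bond order of 0.40 for N6-C2 at the transition state and a bond order of 0.23 for N9-C1. The two bonds of the old framework stand at a bond order of 1.34 for N6-N5 and a bond order of 2.39 for C2-C1. How far along is the step, then? N6-C2 has covered 37% of the way to its product bond order, and N9-C1 has covered 23% of the way to its product bond order. On average the two forming bonds stand at 30% of their change in bond order. The blind forecast that the transition state would be early holds: the transition state is early.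

That leaves the energies. Energies are given in electronic energy at M06-2X/def2-TZVP//B3LYP-D3(BJ)/def2-SVP in the gas phase, unless something else is named, and a barrier is counted from the complex of the two partners. The two ends of the path lie apart by a reaction energy of -48.0 kcal/mol in electronic energy between the minima at the two ends of the path at M06-2X/def2-TZVP//B3LYP-D3(BJ)/def2-SVP in the gas phase. What does it cost to bend the partners into shape? The electronic distortion energy of partner A at B3LYP-D3(BJ)/def2-SVP in the gas phase, 10.9 kcal/mol, and that of partner B, 10.6 kcal/mol, are about the same. Once bent, they meet with an electronic interaction energy of -17.8 kcal/mol between the two distorted partners at the transition state at B3LYP-D3(BJ)/def2-SVP in the gas phase. The 10.9 kcal/mol of electronic energy to distort partner A, the 10.6 kcal/mol of electronic energy to distort partner B and the electronic interaction energy of -17.8 kcal/mol between them add up to the barrier of 3.7 kcal/mol in electronic energy above the separated molecules at B3LYP-D3(BJ)/def2-SVP in the gas phase.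

Now count from the complex, and the step comes out with a barrier of 19.5 kcal/mol in electronic energy above the complex of the two partners at M06-2X/def2-TZVP//B3LYP-D3(BJ)/def2-SVP in the gas phase. The blind forecast of 21.0 kcal/mol for the barrier in electronic energy above the complex of the two partners at M06-2X/def2-TZVP//B3LYP-D3(BJ)/def2-SVP in the gas phase was 1.5 kcal/mol too high, which counts as a hit.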